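How far have the new bonds come when the two molecules reach the transition state, and how high does that point lie? The step as drawn is `FC(F)(F)c1ccc([N:2]=[N+:3]=[N-:7])cc1.CS(=O)(=O)[C:5]#[N:8]>>CS(=O)(=O)[c:5]1[n:2](-c2ccc(C(F)(F)F)cc2)[n:3][n:7][n:8]1`. As drawn, from left to right, this step is a 1,3-dipolar cycloaddition of an organic azide to a nitrile. Partner A is `[N-:7]=[N+:3]=[N:2]c1ccc(C(F)(F)F)cc1`, which bears N2, N3 and N7, and partner B is `CS(=O)(=O)[C:5]#[N:8]`, which bears C5 and N8. N2 carries the aryl ring, whose trifluoromethyl group stands para to it, and C5 carries the methylsulfonyl group. The product holds a five-membered ring of four nitrogen atoms and one carbon atom. Two bonds must form to close it, N2-C5 and N7-N8. N2-C5 joins the two atoms that carry substituents, and N7-N8 joins the two bare chain ends. What becomes of N3-N7 and C5-N8 on the way, and which partner supplies electrons to the new bonds?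

Charges are IAO charges and bond orders are Wiberg bond orders in the IAO basis. The optimised saddle point has lengths of 1.88 Å for N2-C5 and 2.19 Å for N7-N8 at the transition state. These new contacts carry a bond order of 0.43 for N2-C5 and a bond order of 0.30 for N7-N8. The other two bonds in question show a bond order of 2.19 for N3-N7 and a bond order of 2.47 for C5-N8. Where on the path does this structure lie? N2-C5 has made 34% of its change in bond order, and N7-N8 has made 23% of its change in bond order. The two forming bonds have made 29% of their change in bond order on average, and the transition state is early. How evenly do the two bonds grow? The structure has a synchronicity of 0.80 at the transition state, and the path has a single stage.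

Turning to the flow of electrons, partner A has given up 0.16 e of charge at the transition state, and partner B has taken up 0.16 e of charge at the transition state. Within partner B, the calculation places -0.16 e on N8 at the reactant end of the path and -0.27 e on N8 at the transition state. What follows is electronic energy at B3LYP-D3(BJ)/def2-SVP in the gas phase wherever nothing else is named, with each barrier counted from the separated molecules. On the orbital side, the gap from the HOMO of partner B to the LUMO of partner A, 7.5 eV, is larger than the gap from the HOMO of partner A to the LUMO of partner B, 5.5 eV.

How high is this point? The climb to the saddle point comes out as a barrier in electronic energy above the separated molecules at B3LYP-D3(BJ)/def2-SVP in the gas phase that comes to 9.8 kcal/mol. Where does the step end? The closed ring has N2-C5 measuring 1.36 Å at the product end of the path and N7-N8 measuring 1.35 Å. For the whole step, the calculation arrives at a reaction energy in electronic energy between the separate, relaxed molecules of the two sides at B3LYP-D3(BJ)/def2-SVP in the gas phase that comes to -37.7 kcal/mol. On the same geometries the more reliable ωB97M-V/def2-TZVP gives this step a barrier of 17.8 kcal/mol.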